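Bonds to account for in `CO[C:4]([O:3][CH2:7][C:8](c1ccc(C#N)cc1)=[CH2:1])=[S:2]>>CO[C:4](=[O:3])[S:2][CH2:1][C:8](c1ccc(C#N)cc1)=[CH2:7]`: S2-C1 forms, joining the thiocarbonyl sulfur to the methylene end of the alkene, and O3-C7 breaks, parting the allyl unit from its oxygen. The reactant is built around C4, which carries S2 by a double bond, O3 by a single bond, and a methoxy group. From O3 the chain runs to C7, a methylene, and on to C8, the middle carbon of the allyl unit. C8 is joined to C1 by a double bond and carries a phenyl ring with a cyano group para to the point of attachment. That aryl group is the one substituent on the three allyl carbons. The atoms S2, C4, O3, C7, C8 and C1 make up the ring of six atoms at the saddle point, a chair. Around that ring the other bonds shift: C4-O3 rises to a double bond and S2-C4 drops to a single bond, leaving C4 a carbonyl carbon bonded to S2; C7-C8 rises to a double bond and C8-C1 drops to a single bond. In the product C7 is the new methylene end of the alkene, and C1 is a methylene between S2 and C8.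

We have computed 33 reactions of this reaction's class ourselves and counted them into a card (a summary in numbers, counted over reactions of one class); as drawn, each of them is a [3,3] rearrangement of an O-allylic thiono compound to the S-allylic thiolo compound, drawn as one step; these reactions all start from an O-allyl O-methyl thionocarbonate with a group on the middle carbon of the allyl part; of each the card counts the path that passes through a chair-shaped saddle point. A barrier counts from the minimum at the reactant end of the path; all energies are electronic, at ωB97M-V/def2-TZVP//B3LYP-D3(BJ)/def2-SVP in the gas phase. Half of the card's barriers lie under 29.0 kcal/mol, half over it; the middle eight tenths reach from 27.4 kcal/mol to 32.7 kcal/mol. On its own members, one left out at a time, the card's estimate errs by 1.6 kcal/mol on the mean and stays within two kcal/mol for 73% of them. The card's estimate for this reaction, made without it, comes to 28.9 kcal/mol. This reaction's calculated barrier is 31.5 kcal/mol. The range of eight in ten of the card's barriers has this one inside it. The estimate came out 2.6 kcal/mol too low, a miss larger than the card's mean error of 1.6 kcal/mol. At the saddle point, for S2-C1 the card's middle eight tenths run from 2.55 Å to 2.64 Å, the card's estimate is 2.61 Å, the calculated length 2.55 Å; for O3-C7 the card's middle eight tenths run from 1.88 Å to 1.95 Å, the card's estimate is 1.92 Å, the calculated length 1.87 Å.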